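The question: what barrier belongs to the step `c1[nH]nn[c:5]1[C:4]#[N:2]>>c1[nH]nn[c:5]1[N+:2]#[C-:4]`, and where does that step stand among the steps that share its bond changes? What changes in this step is this: a carbon-nitrogen bond forms and a carbon-carbon bond breaks; the class of this step holds steps that start from one molecule, taken from two public data sets and computed anew, that share one pattern of such changes with it. In the steps of one class the same bonds change and the same ones share an atom; the members have at most 10 non-hydrogen atoms. N2-C5 has to form and C4-C5 has to break. The reactant is a triazole, a five-membered ring of two carbons and three adjacent nitrogens. C5 is one of the two ring carbons, and its ring neighbours are the other ring carbon, which bears a hydrogen, and a ring nitrogen that bears none. The nitrogen at the far end of the nitrogen row stands next to that other ring carbon and carries the ring's N-H bond. Outside the ring, C5 carries a cyano group: C4 is bonded to C5 and triply bonded to N2, N2 is the terminal atom, and the reactant has no formal charges. At the saddle point C4, N2 and C5 form a ring of three atoms. The product is an isomer of the reactant. Its new bond is N2-C5: C5 now bears an isocyano group, in which N2 has a formal positive charge and a triple bond to C4, and C4 is the terminal atom with a formal negative charge. Gas phase, electronic energies, barriers from the minimum at the reactant end of the path; the geometries come from B3LYP-D3(BJ)/def2-SVP. 58.6 kcal/mol at M06-2X/def2-TZVP, 58.0 kcal/mol at ωB97M-V/def2-TZVP: this step's barrier moves by -0.6 kcal/mol between the two. The 297 steps of its class computed alike show -0.6 kcal/mol in the median for that change, eight of ten between -1.4 kcal/mol and +2.3 kcal/mol: this step lies inside that span. Here the allowance outweighs the class's median move, -0.6 kcal/mol; for a next step computed alike expect the barrier at ωB97M-V/def2-TZVP within 2.9 kcal/mol of its barrier at M06-2X/def2-TZVP plus the class's median: it held in eight of ten or more of these steps. With nothing added this step's barriers at M06-2X/def2-TZVP and at ωB97M-V/def2-TZVP lie 0.6 kcal/mol apart; once the median is added the distance is 0.0 kcal/mol (the sum: 58.0 kcal/mol): within the allowance. The 297 steps counted include this step.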